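The forecaster thought of a three-atom dipole on seeing the two structures. I write them down: `[CH2:9]=[S+:4][O-:2].O=C/[CH:8]=[CH:7]/C(F)(F)F>>O=C[C@H:8]1[O:2][S:4][CH2:9][C@@H:7]1C(F)(F)F`.

As drawn, from left to right, this step is a 1,3-dipolar cycloaddition of a sulfine (a thiocarbonyl oxide) to an alkene.

Partner A is `[CH2:9]=[S+:4][O-:2]`, which bears O2, S4 and C9, and partner B is `O=C/[CH:8]=[CH:7]/C(F)(F)F`, which bears C7 and C8.

I read the drawing before anything else. C9 is a methylene end, double-bonded to S4, and S4 carries O2. C7 and C8 share the double bond of the other partner. C8 bears the formyl group. C7 bears the trifluoromethyl group. C9-C7 forms. O2-C8 forms. C9-S4 drops to a single bond. C7-C8 drops to a single bond too. The product ring holds five atoms: O2, S4, C9, C7 and C8.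

Now I follow the forecaster's line. The forecaster reasoned that C9 would carry the nucleophilic character of the dipole. It reasoned that O2 would be the less nucleophilic end. The forecaster argued that both groups on the alkene would drain the double bond and make it a good electrophile. It expected C7 to be the natural site of attack, since conjugation with the carbonyl should place the largest acceptor coefficient there. The forecaster concluded that C9-C7 would be the advanced bond and that O2-C8 would stay behind. The forecaster guessed a figure for the barrier from the complex, weighing this electronic match against the group on C7. It also guessed a length for each forming bond, with the oxygen-carbon bond as the longer of the two. The forecaster concluded that the transition state would be central when averaged over both bonds.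

I turn to the calculation and start with the geometry of the saddle point. The optimised structure has C9-C7 measuring 2.07 Å at the transition state.

The forecast of 2.20 Å for C9-C7 came out 0.13 Å too long, which counts as a hit.

At the oxygen end I find O2-C8 measuring 2.36 Å.

The forecast of 2.50 Å for O2-C8 came out 0.14 Å too long, which counts as a hit.

The finished ring has C9-C7 measuring 1.55 Å at the product end of the path and O2-C8 measuring 1.41 Å.

I fix my yardstick now: bond orders are Wiberg bond orders in the IAO basis and charges are IAO charges, at B3LYP-D3(BJ)/def2-SVP. Then I ask how far each bond has come. The saddle point carries a bond order of 0.46 for C9-C7 at the transition state and a bond order of 0.25 for O2-C8. Around them I read a bond order of 1.32 for C9-S4, a bond order of 1.44 for C7-C8 and a bond order of 1.21 for S4-O2. C9-C7 stands at 46% of its change in bond order, and O2-C8 stands at 25% of its change in bond order. The two forming bonds have made 35% of their change in bond order on average.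

The blind forecast that the transition state would be central does not hold: the saddle point is early.

On the shape of the path, the path runs in one stage.

Where does the charge go? Partner A has given up 0.04 e of charge at the transition state, and partner B has taken up 0.04 e of charge at the transition state. Which orbital pair lies closer? The gap from the HOMO of partner A to the LUMO of partner B at B3LYP-D3(BJ)/def2-SVP, 4.5 eV, is smaller than the gap from the HOMO of partner B to the LUMO of partner A at B3LYP-D3(BJ)/def2-SVP, 5.4 eV.

Energy comes next, and I settle the convention: barriers are counted from the complex of the two partners; unless something else is named they are given in electronic energy, in the gas phase, at ωB97M-V/def2-TZVP//B3LYP-D3(BJ)/def2-SVP. Splitting the saddle point by partner, I find an electronic distortion energy of partner A of 12.4 kcal/mol at B3LYP-D3(BJ)/def2-SVP in the gas phase and an electronic distortion energy of partner B of 10.1 kcal/mol at B3LYP-D3(BJ)/def2-SVP in the gas phase. Next comes an electronic interaction energy of -20.2 kcal/mol between the two distorted partners at the transition state at B3LYP-D3(BJ)/def2-SVP in the gas phase. The step as a whole carries a -32.0 kcal/mol reaction energy in electronic energy between the minima at the two ends of the path at ωB97M-V/def2-TZVP//B3LYP-D3(BJ)/def2-SVP in the gas phase.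

I come to the barrier itself. On the geometries optimised at B3LYP-D3(BJ)/def2-SVP, the saddle point's and those of the minima on both sides, the barrier in electronic energy above the complex of the two partners in the gas phase comes to 12.1 kcal/mol at B3LYP-D3(BJ)/def2-SVP, 16.3 kcal/mol at M06-2X/6-311+G(d,p), 15.6 kcal/mol at PBE0-D3(BJ)/def2-TZVP, 17.8 kcal/mol at ωB97X-D/6-311+G(d,p) and 20.7 kcal/mol at ωB97M-V/def2-TZVP.

The blind forecast of 15.0 kcal/mol for the barrier in electronic energy above the complex of the two partners at ωB97M-V/def2-TZVP//B3LYP-D3(BJ)/def2-SVP in the gas phase came out 5.7 kcal/mol too low.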